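Start with what you can read off the drawings. The formyl member begins from `C[C@H:7]1[CH:2]=[C:5](C=O)[CH2:9][C:3]1=[O:6]`, a five-membered ring ketone, and the 3-nitrophenyl member begins from `C[C@H:7]1[CH:2]=[C:5](c2cccc([N+](=O)[O-])c2)[CH2:9][C:3]1=[O:6]`. What sits on the reacting atoms? C3 is the carbonyl carbon, C7 carries a methyl group, and C9 is a methylene carbon. In the step, C7-C3 breaks and C9-C3 breaks. C7-C2 rises to a double bond, C5-C9 rises to a double bond, C3-O6 rises to a triple bond, and C2-C5 drops to a single bond. And what differs between the members? The group on C5 and nothing else. C5 stands next to C2 and C9, and it holds neither of the breaking bonds.

What would you forecast from this? The forecaster reasoned that the group would act indirectly, through the double bonds being reorganized. It argued that the formyl group would stabilize the transition state strongly. The aryl ring should twist relative to the developing diene and lose part of its stabilization. A conformational cost should eat into the formyl advantage. The forecaster concluded that the formyl member would have the lower barrier; it also guessed the size of the gap.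

Energies are given in electronic energy at ωB97M-V/def2-TZVP//B3LYP-D3(BJ)/def2-SVP in the gas phase, unless something else is named, and a barrier is counted from the reactant at its lowest located minimum. On the order of the two members, the blind forecast that the formyl member would have the lower barrier holds: the barrier in electronic energy above the reactant at its lowest located minimum at ωB97M-V/def2-TZVP//B3LYP-D3(BJ)/def2-SVP in the gas phase for the formyl member, 52.9 kcal/mol, is lower than that for the 3-nitrophenyl member, 54.6 kcal/mol. The blind forecast of 1.5 kcal/mol for the gap by which the formyl member would lie below the other, both barriers taken in electronic energy above the reactant at its lowest located minimum at ωB97M-V/def2-TZVP//B3LYP-D3(BJ)/def2-SVP in the gas phase, came out 0.2 kcal/mol too small, which counts as a hit. Read from one member to the other, the barrier in electronic energy above the reactant at its lowest located minimum at ωB97M-V/def2-TZVP//B3LYP-D3(BJ)/def2-SVP in the gas phase of the 3-nitrophenyl member lies 1.7 kcal/mol above that of the formyl member.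

Now look inside each transition state. The charges are IAO charges and the bond orders are of Wiberg's kind, in the IAO basis, at B3LYP-D3(BJ)/def2-SVP. The group stands on C5, so begin with its neighbour C9. At that atom you find C9 with a charge of -0.25 e at the transition state of the formyl member, and beside it C9 with a charge of -0.27 e at the transition state of the 3-nitrophenyl member. How far have the two breaking bonds come? The two members are about the same in the mean share of their change in bond order that the two breaking bonds have made, the charge on C7 and the charge on C3, all at the transition state. Along the path, the transition state is central in both members. Within one member you can say a little about the pair of bonds: at the transition state of the formyl member, C7-C3 is further along than C9-C3. How evenly do the bonds change? The synchronicity at the transition state of the formyl member, 0.79, is smaller than that at the transition state of the 3-nitrophenyl member, 0.93. And where does the step end? The reaction energy in electronic energy between the separate, relaxed molecules of the two sides at ωB97M-V/def2-TZVP//B3LYP-D3(BJ)/def2-SVP in the gas phase for the formyl member, 24.5 kcal/mol, and that for the 3-nitrophenyl member, 24.5 kcal/mol, are about the same. Finally, set this beside the barriers you already have: the barrier in electronic energy above the reactant at its lowest located minimum at B3LYP-D3(BJ)/def2-SVP in the gas phase for the 3-nitrophenyl member, 52.6 kcal/mol, is higher than that for the formyl member, 49.6 kcal/mol.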